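`C/[N+:4]([CH2-:6])=[CH:7]/[C:5](C)=O.C1COC([C:9]#[CH:3])O1`

Two bonds to make and none to break outright: C7-C9 and C6-C3, in `C/[N+:4]([CH2-:6])=[CH:7]/[C:5](C)=O.C1COC([C:9]#[CH:3])O1>>C[N:4]1[CH2:6][CH:3]=[C:9](C2OCCO2)[C@@H:7]1[C:5](C)=O`. The step drawn here, read from left to right, is a 1,3-dipolar cycloaddition of an azomethine ylide to an alkyne. The ylide is `C/[N+:4]([CH2-:6])=[CH:7]/[C:5](C)=O`. N4 carries the positive charge and a methyl group. C6 is a methylene end and carries the negative charge. C7 has one hydrogen, a double bond to N4, and an acetyl group attached through its carbonyl carbon C5. The alkyne is `C1COC([C:9]#[CH:3])O1`, and it is terminal: C3 has one hydrogen, while C9 is attached to a dioxolane ring at the ring carbon between the two oxygens. C7 takes the alkyne carbon that bears this ring, C9, and C6 takes the terminal carbon C3. The product `C[N:4]1[CH2:6][CH:3]=[C:9](C2OCCO2)[C@@H:7]1[C:5](C)=O` has a new five-membered ring made of N4, C6, C3, C9 and C7. Its N4 is neutral, the N4-C7 double bond has become a single bond, and C9-C3, a triple bond in the alkyne, is now the ring's double bond. C7 is now a stereocentre bearing one hydrogen and the acetyl group. Both barriers are electronic energies in the gas phase, counted from the complex of the two partners, on geometries from B3LYP-D3(BJ)/def2-SVP. Between B3LYP/def2-SVP and B3LYP-D3(BJ)/def2-SVP this step's barrier moves by -3.3 kcal/mol: from 11.8 kcal/mol to 8.5 kcal/mol. In its class the 37 steps computed alike have a median move of -2.3 kcal/mol; eight of ten moves range from -3.1 kcal/mol to -1.0 kcal/mol: this step lies under the lower end of that span. For a next step computed alike expect the barrier at B3LYP-D3(BJ)/def2-SVP within 1.3 kcal/mol of its barrier at B3LYP/def2-SVP plus the class's median: among the steps counted the allowance covered eight of ten or more. 3.3 kcal/mol is this step's miss with nothing added, 1.0 kcal/mol its miss with the median added (11.8 kcal/mol gives 9.5 kcal/mol, against 8.5 kcal/mol at B3LYP-D3(BJ)/def2-SVP); the second is within the allowance; the allowance is the greater distance from the median to an end of the span, so a step past the end nearer the median may still lie within it. This step belongs to the 37 steps counted.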